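Take a look at the step as it is drawn: `[CH3:5][OH:4].CC(C)C/[CH:7]=[N:8]/C>>[CH2:5]=[O:4].CC(C)C[CH2:7][NH:8]C`. As drawn, from left to right, this step is an uncatalysed transfer of two hydrogens from an alcohol to an imine. Which bonds have to be made and broken? H5-C7 and H4-N8 are the new bonds on the product side, and H5-C5 and O4-H4 are gone. What are the molecules? On the left you have methanol, `[CH3:5][OH:4]`, where C5 carries H5 and two further hydrogens, and O4 carries H4. Beside it stands the imine `CC(C)C/[CH:7]=[N:8]/C`. What sits at its reacting atoms? C7 bears one hydrogen and an isobutyl group, and N8 bears a methyl group. On the right you find formaldehyde, `[CH2:5]=[O:4]`, and the amine `CC(C)C[CH2:7][NH:8]C`. C5-O4 rises to a double bond in formaldehyde, and C7-N8 drops to a single bond in the amine. Count the hydrogens on C7 in the amine: you find two, H5 among them. On N8 you find one, H4. The geometries come from B3LYP-D3(BJ)/def2-SVP and stay the same at both levels; the comparison is of electronic energies in the gas phase; by reaction energy is meant the difference between the separate, relaxed molecules of the two sides. This step's reaction energy reads -0.4 kcal/mol at B3LYP-D3(BJ)/def2-SVP and 1.6 kcal/mol at ωB97M-V/def2-TZVP: the reaction energy shifts by +2.0 kcal/mol; so the reaction energy changes sign with the level. Over 168 counted steps of this class, shifts run from +0.2 kcal/mol to +2.8 kcal/mol in eight cases of ten, with a median of +1.7 kcal/mol; this step, one of those counted, lies inside that span. On a further step of the class, add 1.7 kcal/mol to its reaction energy at B3LYP-D3(BJ)/def2-SVP to estimate the one at ωB97M-V/def2-TZVP; 1.5 kcal/mol is the margin, as far as that span reaches from the median; such a margin covers the move from one level to the other and says nothing of the error left at the second. Applied to this step, the rule turns -0.4 kcal/mol into 1.3 kcal/mol (plus 1.7 kcal/mol), against 1.6 kcal/mol at ωB97M-V/def2-TZVP; the two values lie 0.3 kcal/mol apart, inside the margin.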